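`O=[C:3](O)[NH2:2].C/[N:8]=[CH:1]/N`

A ring of four atoms, C1, N2, C3 and N8, stands at the saddle point of the step `O=[C:3](O)[NH2:2].C/[N:8]=[CH:1]/N>>C[N:8]([C:3](=O)O)[CH:1](N)[NH2:2]`. Read from the structures, `[NH2:2][C:3](=O)O` brings N2 bonded to C3, and `C/[N:8]=[CH:1]/N` brings N8 doubly bonded to C1. The drawn product carries N2 on C1 and C3 on N8, while the methyl group stays on N8 and the amino group stays on C1. So C1-N2 forms, N8-C3 forms, C3-N2 breaks and C1-N8 drops to a single bond, all in the same step.

The saddle point and the minima on both sides were optimised at B3LYP-D3(BJ)/def2-SVP. Two further levels, M06-2X/def2-TZVP and ωB97M-V/def2-TZVP, enter as single points on those geometries. How high is the barrier of this step at the level of the geometry? What does each single-point level give for the same saddle point? And how large is the shift of each against the level of the geometry?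

Energies are given in electronic energy at B3LYP-D3(BJ)/def2-SVP in the gas phase, unless something else is named, and a barrier is counted from the separated molecules. The step has a 44.7 kcal/mol barrier in electronic energy above the separated molecules at B3LYP-D3(BJ)/def2-SVP in the gas phase. The first of the single points yields a 46.9 kcal/mol barrier in electronic energy above the separated molecules at M06-2X/def2-TZVP//B3LYP-D3(BJ)/def2-SVP in the gas phase. The second, taken on those same geometries, yields a 46.2 kcal/mol barrier in electronic energy above the separated molecules at ωB97M-V/def2-TZVP//B3LYP-D3(BJ)/def2-SVP in the gas phase.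

Now the shifts, in the same order. Set against B3LYP-D3(BJ)/def2-SVP, M06-2X/def2-TZVP//B3LYP-D3(BJ)/def2-SVP raises the barrier, counted from the separated molecules, by 2.3 kcal/mol, both in electronic energy in the gas phase. For the second single point, set against B3LYP-D3(BJ)/def2-SVP, ωB97M-V/def2-TZVP//B3LYP-D3(BJ)/def2-SVP raises the barrier, counted from the separated molecules, by 1.6 kcal/mol, both in electronic energy in the gas phase.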